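The forecaster could see the two drawn structures, the list of bonds that change and the setting of the calculation, but no energy, no length and no bond order. The reactant is `Fc1ccccc1[C@@H:6]([CH:3]=[CH2:1])[O:4][C:9]#[N:5]`. In it C6 carries a fluorophenyl ring, a vinyl group made of C3 and C1, and the oxygen O4 of a cyanate group, whose carbon C9 is triply bonded to N5. The product is `Fc1ccccc1/[CH:6]=[CH:3]\[CH2:1][N:5]=[C:9]=[O:4]`. Here N5 sits on C1, the double bond lies between C6 and C3 next to the ring, and the three atoms N5, C9 and O4 make up an isocyanate group. Reading the one structure against the other, N5-C1 forms and O4-C6 breaks. In the drawn structures C6-C3 rises to a double bond and C3-C1 drops to a single bond, while the cyanate atoms are redrawn as two cumulated double bonds. The reacting atoms O4, C9, N5, C1, C3 and C6 can close a ring of six atoms.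

The forecaster reasoned that the isocyanate should be considerably more stable than the cyanate, so that the barrier should be depressed. It expected a barrier that would let the rearrangement proceed near ambient temperature. The forecaster argued that positive charge arising at C6 would be spread into the aryl ring as the oxygen leaves. It therefore expected the cleavage at C6 to run in front of the bond formation at C1, and it guessed that the breaking distance would be the longer of the two at the saddle point. The forecaster thought that both partial bonds would still be substantial there, and it concluded that the transition state should be called central.

The optimised saddle point is a ring of six reacting atoms with a single imaginary frequency of 244i cm-1. The breaking bond comes up for inspection at this geometry, and the structure has O4-C6 measuring 2.05 Å at the transition state, against O4-C6 measuring 1.49 Å at the reactant end of the path. On this distance, the blind forecast of 2.20 Å for O4-C6 at the transition state is 0.15 Å longer than the calculated value and counts as a hit. The other end of the ring shows N5-C1 measuring 2.60 Å, to be set beside N5-C1 measuring 1.45 Å at the product end of the path. The blind forecast of 2.02 Å for N5-C1 at the transition state is 0.58 Å shorter than the calculated value. The guess that the breaking distance would be the longer of the two at the saddle point does not hold: the forming distance is the longer.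

How far each bond has come is a matter of bond orders, and the charges are IAO charges and the bond orders are of Wiberg's kind, in the IAO basis, at B3LYP-D3(BJ)/def2-SVP. The calculation finds a bond order of 0.32 for O4-C6 at the transition state and a bond order of 0.13 for N5-C1. Expressed as progress, O4-C6 has made 61% of its change in bond order, whereas N5-C1 has made 13% of its change in bond order. Within the ring, the allyl part carries a bond order of 1.29 for C6-C3 and a bond order of 1.66 for C3-C1, and the cyanate part carries a bond order of 1.49 for C9-O4 and a bond order of 2.42 for N5-C9. The measure of evenness is a synchronicity of 0.36 at the transition state, and on average the two forming and breaking bonds stand at 37% of their change in bond order at the transition state. As to where the saddle point lies on the path, the blind forecast that the transition state would be central does not hold: the saddle point is early.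

What remains is the height of this saddle point and the energy of the product. For both, energies are given in free energy (low modes after Grimme, 1 M) at ωB97M-V/def2-TZVP//B3LYP-D3(BJ)/def2-SVP in the gas phase, unless something else is named, and a barrier is counted from the reactant at its lowest located minimum. The product side comes out with a reaction energy of -26.5 kcal/mol in free energy (low modes after Grimme, 1 M) between the separate, relaxed molecules of the two sides at ωB97M-V/def2-TZVP//B3LYP-D3(BJ)/def2-SVP in the gas phase. The choice of functional and basis matters for the climb: on the geometries optimised at B3LYP-D3(BJ)/def2-SVP, the saddle point's and those of the minima on both sides, the barrier in free energy (low modes after Grimme, 1 M) above the reactant at its lowest located minimum in the gas phase comes to 13.2 kcal/mol at B3LYP-D3(BJ)/def2-SVP, 22.1 kcal/mol at M06-2X/6-31G(d), 20.7 kcal/mol at ωB97X-D/def2-SVP, 18.2 kcal/mol at ωB97X-D/def2-TZVP and 19.2 kcal/mol at ωB97M-V/def2-TZVP. For the last of these values, the blind forecast of 21.0 kcal/mol for the barrier in free energy (low modes after Grimme, 1 M) above the reactant at its lowest located minimum at ωB97M-V/def2-TZVP//B3LYP-D3(BJ)/def2-SVP in the gas phase lies 1.8 kcal/mol over the calculated value and counts as a hit.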